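In `C/[N:2]=[C:6](/C)[N:3](O)[CH:4]=O>>C[N:2]([CH:4]=O)/[C:6](C)=[N:3]\O`, the bond N2-C4 has to be made and the bond C4-N3 has to be broken. A carbon-nitrogen bond forms, a carbon-nitrogen bond breaks, a carbon-nitrogen single bond becomes a double bond and a carbon-nitrogen double bond becomes a single bond: this step and the other members of its class, steps that start from one molecule, taken from two public data sets and computed anew, share this pattern of bonds. Of a structure only the changing bonds, and which of them have an atom in common, decide on membership; 9 non-hydrogen atoms is the largest member's size.

What is the starting molecule? It is an open-chain amidine. C6 carries a methyl group, a double bond to N2 and a single bond to N3. N2 bears a methyl group. N3 bears a hydroxyl group and a formyl group, whose carbon is C4; C4 bears one hydrogen and a doubly bonded oxygen.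

How are N2 and C4 related in the drawing? N2 and N3 are both bonded to C6, and C4 is bonded to N3, so three bonds separate N2 from C4. The formyl group passes from N3 to N2. At the saddle point the reacting atoms N2, C6, N3 and C4 form a ring of four atoms.

What is new in the product? N2 now bears the formyl group beside its methyl group, through the new N2-C4 bond, and N2-C6 drops to a single bond. N3 bears its hydroxyl group alone, and C6-N3 rises to a double bond.

Electronic energies in the gas phase, barriers from the minimum at the reactant end of the path; both levels on geometries from B3LYP-D3(BJ)/def2-SVP. From B3LYP-D3(BJ)/def2-SVP to ωB97M-V/def2-TZVP this step's barrier goes from 63.2 kcal/mol to 62.9 kcal/mol: by -0.3 kcal/mol. For that change the class's median is -0.6 kcal/mol over 83 steps computed alike; eight of ten lie between -2.2 kcal/mol and +4.5 kcal/mol; this step lies inside that span. The class's median move, -0.6 kcal/mol, is smaller than the allowance, so it is the allowance that counts; take the barrier at B3LYP-D3(BJ)/def2-SVP of a next step computed alike and add the median of its class; the barrier at ωB97M-V/def2-TZVP should lie within 5.1 kcal/mol of that: the sum lay that near in eight of ten or more of the steps counted. This step's own barriers, 63.2 kcal/mol at B3LYP-D3(BJ)/def2-SVP and 62.9 kcal/mol at ωB97M-V/def2-TZVP, differ by 0.3 kcal/mol; once the median is added the distance is 0.3 kcal/mol (the sum: 62.6 kcal/mol): within the allowance. This step is one of the 83 steps counted.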